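Begin at the reactant end of the path, before any bond has started to change. The step as drawn runs `Clc1ccc([N:8]=[N+:2]=[N-:9])cc1.C[C:6](C)=[CH2:4]>>C[C:6]1(C)[N:8](c2ccc(Cl)cc2)[N:2]=[N:9][CH2:4]1`. The step drawn here, read from left to right, is a 1,3-dipolar cycloaddition of an azide to an alkene.

What do you have on the left? Two separate molecules. One is `[N-:9]=[N+:2]=[N:8]c1ccc(Cl)cc1`, a benzene ring with a chlorine at one position and the azide group at the position opposite. Look at its chain of three nitrogens. N8 is the nitrogen joined to the benzene ring, N2 stands in the middle with the formal positive charge, and N9 is the free end with the formal negative charge. The other molecule is `[CH2:4]=[C:6](C)C`, and its reacting part is one carbon-carbon double bond. C6 is the end of that double bond with two methyl groups on it, and C4 is a methylene end with two hydrogens.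

Now, what must happen to get to the right-hand side? Two bonds form, and both join the azide to the alkene. N8-C6 forms, joining the nitrogen that bears the benzene ring to the carbon that bears the methyl groups. N9-C4 forms, joining the free end of the azide to the methylene end. Does any bond break outright? None does. C6-C4 drops to a single bond, and N8-N2 drops to a single bond. N9-N2 is drawn as a double bond on both sides of the arrow.

What do you get? The product is `C[C:6]1(C)[CH2:4][N:9]=[N:2][N:8]1c1ccc(Cl)cc1`, one molecule in which the ring runs through C6, N8, N2, N9 and C4 and closes back on C6. Read the groups at the reacting atoms once more in this product. N8 keeps the chlorinated benzene ring, C6 keeps both methyl groups, and C4 keeps its two hydrogens. N2 and N9 carry no group at all. Where does that leave the point between the two ends? A path was followed from the saddle point down to both of them, and at that saddle point the reacting atoms form a ring of five atoms.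

Counted from the complex of the two partners, the energies are electronic, at B3LYP-D3(BJ)/def2-SVP in the gas phase; how far a bond has come is measured by the share made of its change in Wiberg bond order from end to end of the path. The barrier comes to 20.2 kcal/mol, the reaction energy to -18.5 kcal/mol. The saddle point has N8-C6 at 2.26 Å (bond order 0.26) and N9-C4 at 2.07 Å (bond order 0.41). On the mean the two forming bonds have come 34% of their way at the saddle point; the 434 steps of its class computed alike show a median of 35%, eight of ten between 26% and 39%: this step lies inside that span. Up to a reaction energy of -21.0 kcal/mol, their median, these steps make up the more downhill half, with saddle points at a median of 34%; the other half at 37%: in this class the bonds have come less far at the saddle points of the more downhill steps; this step is of the less downhill half. Beside two other classes computed alike, from the most downhill on, each with its median reaction energy and the median of how far the bonds have come at its saddle points: a 1,3-dipolar cycloaddition of a nitrile ylide to an alkyne, 46 steps: -91.5 kcal/mol, 16%; this step's class, 434 steps: -21.0 kcal/mol, 35%; a 1,3-shift of a silyl group from nitrogen to oxygen, 46 steps: +9.2 kcal/mol, 51%. Eight of ten or more of the steps of this step's class keep within 9 points of its median; allow for as much on a next step of the class; less far the more downhill that next step is.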